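`[cH:1]1[cH:7][cH:11][n:3][n:10][cH:5]1.CC(C)/[CH:2]=[CH:8]/C>>CC(C)[C@H:2]1[C@H:5]2[CH:1]=[CH:7][C@H:11]([N:3]=[N:10]2)[C@@H:8]1C`

`[cH:1]1[cH:7][cH:11][n:3][n:10][cH:5]1.C/[CH:8]=[CH:2]/C=O>>C[C@H:8]1[C@@H:11]2[CH:7]=[CH:1][C@@H:5]([N:10]=[N:3]2)[C@@H:2]1C=O`

Taken from left to right as drawn, each of the two reactions is a Diels-Alder reaction of an azine with an alkene or allene.

Both reactions use the same azine, a six-membered ring of four carbons and the neighbouring nitrogens N3 and N10, and both alkenes carry a methyl group on C8 of the double bond C8-C2. That azine and an alkene stand as two separate molecules on the left-hand side of each reaction. The right-hand side of each is one molecule, a bicycle in which C5 and C11 are bridged by C1-C7, by N3-N10 and by C2-C8. Two bonds form, the same two in both reactions: C11-C8 and C5-C2. As drawn, no bond is lost outright; the other changes are changes of order. C8-C2 drops to a single bond. In the former azine ring, C11-N3, N10-C5, C7-C11 and C1-C5 each drop to a single bond, while N3-N10 and C1-C7 each rise to a double bond. The one group that is changed stands on C2: an isopropyl group in the isopropyl member, a formyl group in the formyl member. On the left-hand side it sits directly on an atom whose bonds change, a carbon of the alkene double bond. On the right-hand side it sits on that same atom, C2, which is now bonded to C5 through a new bond.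

One definition serves both members: right-hand side less left-hand side, taken between the separate, relaxed molecules of the two sides; reaction energies are ranked with their signs, the more negative being the lower, and not ranked at 1.0 kcal/mol or less apart; only the level changes; the reaction energies stay electronic and in the gas phase; reactants and products keep the structures optimised at B3LYP-D3(BJ)/def2-SVP, at whichever level their energy is computed.

The reaction energies at B3LYP-D3(BJ)/def2-SVP are -7.6 kcal/mol (the isopropyl member) and -3.6 kcal/mol (the formyl member), so that the isopropyl member lies 4.0 kcal/mol lower.

Taken at B3LYP-D3(BJ)/def2-TZVP, the reaction energy is -1.7 kcal/mol in the isopropyl member's case and 2.7 kcal/mol in the formyl member's, so that the isopropyl member lies 4.4 kcal/mol lower.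

Run the formyl member's reaction forwards and the isopropyl member's backwards, on paper: the energy of that exchange is the formyl member's reaction energy less the isopropyl member's.

The isopropyl member's reaction energy shifts by +5.9 kcal/mol between B3LYP-D3(BJ)/def2-SVP and B3LYP-D3(BJ)/def2-TZVP; the formyl member's shifts by +6.3 kcal/mol; the difference reads +4.0 kcal/mol at B3LYP-D3(BJ)/def2-SVP and +4.4 kcal/mol at B3LYP-D3(BJ)/def2-TZVP and so changes by 0.4 kcal/mol.

Within the class (319 counted pairs from 277 reactions), a reaction energy shifts by 5.9 kcal/mol in the median, a difference by 0.6 kcal/mol (sizes only); eight in ten differences change by 1.2 kcal/mol at most; 233 pairs can be ranked at B3LYP-D3(BJ)/def2-SVP, and at B3LYP-D3(BJ)/def2-TZVP the ranking is unchanged in 206, reversed in none and lost, as too close, in 27; this pair was itself counted for the class.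

For a pair of the class that was not counted, estimate the difference at B3LYP-D3(BJ)/def2-TZVP by the one at B3LYP-D3(BJ)/def2-SVP; eight times out of ten the two lie within 1.2 kcal/mol; the ranking is kept in 206 of 233 ranked pairs; a difference changes by 0.6 kcal/mol in the median, a reaction energy on its own shifts by 5.9 kcal/mol: at least twice as much; the counts compare one setting with the other and give no verdict on either level.

This pair: a change of 0.4 kcal/mol in the difference, within the 1.2 kcal/mol that covers eight pairs in ten; the isopropyl member stays the lower member, at B3LYP-D3(BJ)/def2-SVP and at B3LYP-D3(BJ)/def2-TZVP.

How often such an estimate holds was counted on some computed cases of the class; for further cases it may hold less often.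

The reaction energies are better taken from ωB97M-V/def2-TZVP, which on the same geometries gives -12.3 kcal/mol for the isopropyl member and -8.4 kcal/mol for the formyl member. In electronic energy the step for the formyl member is therefore downhill, not uphill.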